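`C[C:6]1=[C:3](C(F)(F)F)[C@H:4]2[C:10](C(F)(F)F)=[CH:1][C@@H:9]1[C:8](=O)[O:2]2`

Trifluoromethyl groups sit on C3 and C10, the two carbon neighbours of the bridgehead C4, and a methyl group sits on C6, a carbon neighbour of the bridgehead C9, in the reaction `C[C:6]1=[C:3](C(F)(F)F)[C@H:4]2[C:10](C(F)(F)F)=[CH:1][C@@H:9]1[C:8](=O)[O:2]2>>O=[C:8]=[O:2].C[c:6]1[cH:9][cH:1][c:10](C(F)(F)F)[cH:4][c:3]1C(F)(F)F`. As drawn, from left to right, this step is a retro-Diels-Alder loss of carbon dioxide from the bicyclic adduct of a 2-pyrone and an alkyne. The reactant, `C[C:6]1=[C:3](C(F)(F)F)[C@H:4]2[C:10](C(F)(F)F)=[CH:1][C@@H:9]1[C:8](=O)[O:2]2`, is a bicycle with three bridges of two atoms each, and any two of these bridges make up a six-membered ring. Its bridgeheads C4 and C9 each carry one hydrogen. One bridge is the double bond between C3 and C6, and a second is the double bond between C10 and C1, with one hydrogen on C1. The third is the ester unit: the ring oxygen O2 is bonded to C4, and the carbonyl carbon C8 is bonded to C9. The product side holds two molecules. One is carbon dioxide, `O=[C:8]=[O:2]`, built from C8, O2 and the carbonyl oxygen. The other is `C[c:6]1[cH:9][cH:1][c:10](C(F)(F)F)[cH:4][c:3]1C(F)(F)F`, a benzene ring made of the six carbons C3, C4, C10, C1, C9 and C6. In this ring, C4 stands between the two trifluoromethyl-bearing carbons C3 and C10, and the methyl-bearing C6 is bonded to C3. The bond C9-C8 breaks, and the bond C4-O2 breaks. No new bond joins two atoms that are unbonded in the reactant. O2-C8 rises to a double bond. C9-C1, C9-C6, C10-C4 and C4-C3, drawn single in the reactant, gain double-bond character as bonds of the benzene ring. C1-C10 and C6-C3, drawn double in the reactant, become bonds of that ring as well. The comparison is of electronic energies in the gas phase; reaction energies are differences between the separate, relaxed molecules of the two sides; the geometries come from B3LYP-D3(BJ)/def2-SVP and stay the same at both levels. From M06-2X/def2-TZVP to ωB97M-V/def2-TZVP this step's reaction energy goes from -46.3 kcal/mol to -43.1 kcal/mol; that is a shift of +3.2 kcal/mol. Among the 367 steps counted for this class, the shift has a median of +2.7 kcal/mol, eight of ten from +2.4 kcal/mol to +3.2 kcal/mol; this step is among those counted and lies at the upper end of that span. For a further step of this class, the class's rule gives its reaction energy at ωB97M-V/def2-TZVP as the one at M06-2X/def2-TZVP plus 2.7 kcal/mol; the margin is 0.5 kcal/mol, that span's farthest reach from its median; that margin is on the change of level alone. For this step the rule yields -46.3 kcal/mol plus 2.7 kcal/mol, that is -43.6 kcal/mol, against -43.1 kcal/mol at ωB97M-V/def2-TZVP, 0.5 kcal/mol away, inside the margin.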